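`CC(C)=CCC[C@]1(C)C[C@H](CC=C(C)C)[C@](C)([OH:2])C(=O)[C@H]1C(=O)C(C)C.Cn1cc[n+:9]([C:7](C)=O)c1.CC(C)C(=O)[O-:6]`

At the transition state of the step below, which oxygen holds the hydrogen H2?

The reaction as drawn: `CC(C)=CCC[C@]1(C)C[C@H](CC=C(C)C)[C@](C)([OH:2])C(=O)[C@H]1C(=O)C(C)C.Cn1cc[n+:9]([C:7](C)=O)c1.CC(C)C(=O)[O-:6]>>CC(C)=CCC[C@]1(C)C[C@H](CC=C(C)C)[C@](C)([O:2][C:7](C)=O)C(=O)[C@H]1C(=O)C(C)C.CC(C)C(=O)[OH:6].Cn1cc[n:9]c1`

The change drawn is an acyl transfer from an acyl imidazolium ion to an alcohol, with a carboxylate taking the proton.

The substrate carries a six-membered carbon ring. Its hydroxyl oxygen O2 stands on a ring carbon that also bears a methyl group and lies next to a ring ketone. In the acetyl methylimidazolium, the acetyl carbon C7 is bonded to N9, the ring nitrogen that bears the formal positive charge. In the isobutyrate, O6 bears the formal negative charge.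

Which bonds change? Between the reactants and the products, O2-C7 and H2-O6 form, while C7-N9 and O2-H2 break. In the products, the former H2 sits on O6 and C7 sits on O2.

That leaves open questions about the transition state. How far does H2 stand from each oxygen there? And how much bonding does C7 have to O2 and to N9?

Take H2. The hydroxyl group has O2-H2 at 1.01 Å at the start of the path. For H2, the calculation yields an O2-H2 separation of 1.41 Å at the saddle and H2-O6 measuring 1.07 Å in the transition structure. The acid among the products has H2-O6 of length 0.98 Å at the end of the path.

How much of each bond to H2 is present? One word on terms: bond orders are Wiberg values, from GFN2-xTB. The hydrogen shows an O2-H2 bond order of 0.21 at the transition state and an H2-O6 bond order of 0.62.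

What of the acetyl carbon? Its bond to the imidazole ring has C7-N9 of length 1.45 Å at the start of the path. Around C7, the optimised structure has C7-N9 at 1.52 Å in the transition state and O2-C7 measuring 1.91 Å in the transition state. The acetylated product has an O2-C7 separation of 1.35 Å at the path's end.

And the bonding at C7? This carbon has a C7-N9 bond order of 0.82 at the saddle point and an O2-C7 bond order of 0.39.

How high is the barrier, and where does the step finish? For the energies, gas-phase electronic energy is meant, counted from the minimum at the start of the path; at the reactant end the molecules form a single complex. Both energies and geometries come from OrbMol v2, a neural network potential. The potential was built to copy ωB97M-V with def2-TZVPD. A small network taught on like steps at the potential's target DFT level corrected each electronic energy. The step has a 13.8 kcal/mol barrier. It closes with a reaction energy that comes to -17.9 kcal/mol from start to end of the path, the products lying together as one complex. The barrier is counted from a single conformer and arrangement of the partners, and a lower one may exist. Zero-point energy is left out of the electronic energies, while a hydrogen moves in this step. At the end of this path the imidazole has left the carbon; a shallow tetrahedral adduct on the way is not ruled out at the reference level.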